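`c1ccc(O[C@H:9]([CH2:3][CH:8]=[CH2:4])[CH:2]=[CH2:1])cc1`

C4-C1 has to form and C3-C9 has to break. Those are the two bonds any account of this step must answer for; around them, C8-C3 rises to a double bond, C9-C2 rises to a double bond, C4-C8 drops to a single bond and C2-C1 drops to a single bond.

Two reactants take this path: `[CH2:4]=[CH:8][CH2:3][C@H:9]([CH:2]=[CH2:1])Oc1ccccc1` and `[CH2:4]=[CH:8][CH2:3][C@@H:9]([CH:2]=[CH2:1])C1CCC1`. They differ in one group, the one on C9. The phenoxy member carries a benzene ring there, linked through oxygen; the cyclobutyl member carries a four-membered carbon ring, joined through one of its carbons. Nothing else in the two molecules differs. C9 is one end of the breaking bond C3-C9, and it also belongs to C9-C2, so the change stands directly on an atom that loses a bond.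

What has to be known? Does a change on that atom reach the barrier at all? Does it reach C3-C9? Does it reach C4-C1, which does not contain C9? Does the charge on C9 shift, and does the end of the step move?

The barrier is the plain test, and it needs a convention: what follows is electronic energy at ωB97M-V/def2-TZVP on geometries from B3LYP-D3(BJ)/def2-SVP in the gas phase wherever nothing else is named, with each barrier counted from the reactant at its lowest located minimum. For the two members at hand, from the phenoxy member to the cyclobutyl member the barrier in electronic energy above the reactant at its lowest located minimum at ωB97M-V/def2-TZVP//B3LYP-D3(BJ)/def2-SVP in the gas phase goes down by 1.5 kcal/mol, from 39.0 kcal/mol to 37.5 kcal/mol.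

One energy difference leaves the bonds unseen. The transition states need inspecting, each in turn, and the terms for that inspection have to be fixed: the charges are IAO charges and the bond orders are of Wiberg's kind, in the IAO basis, at B3LYP-D3(BJ)/def2-SVP. In each member the six reacting atoms form a ring, a chair at the transition state. Where on the path does that saddle point stand? The transition state is central in both members.

Start at C3-C9, the bond that carries the change, and take C4-C1 beside it. How much of their change in bond order have the two bonds made, and what charge sits on C4, C3 and C1? The two members are about the same in the mean share of their change in bond order that the two forming and breaking bonds have made, the charge on C4, the charge on C3, the charge on C1 and the synchronicity, all at the transition state.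

That leaves the atom that bears the group. What charge sits on C9 itself? The charge on C9 at the transition state of the cyclobutyl member, -0.10 e, is more negative than that at the transition state of the phenoxy member, 0.08 e.

Where does the step end? Each product carries its group on C9, now joined to C2 by a double bond. The reaction energy in electronic energy between the separate, relaxed molecules of the two sides at ωB97M-V/def2-TZVP//B3LYP-D3(BJ)/def2-SVP in the gas phase for the phenoxy member, -1.2 kcal/mol, and that for the cyclobutyl member, -0.9 kcal/mol, are about the same.

One last question: how far does the comparison of barriers hang on the method used? The barrier in electronic energy above the reactant at its lowest located minimum at B3LYP-D3(BJ)/def2-SVP in the gas phase for the phenoxy member, 31.8 kcal/mol, and that for the cyclobutyl member, 31.4 kcal/mol, are about the same.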